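We begin with the bonds at stake, and we put the whole step on the board: `[CuH:5]<-1(<-[CH2:1]=[CH:3]1c1c(-c2ccc(F)cc2)nn(c(c1N)=O)CCCC)<-[C:4]1N(C=CN1c1c(C)cc(cc1C)C)c1c(cc(C)cc1C)C>>[Cu:5]([C@H:3]([CH3:1])c1c(-c2ccc(F)cc2)nn(CCCC)c(=O)c1N)<-[C:4]1N(c2c(C)cc(cc2C)C)C=CN1c1c(cc(cc1C)C)C`. In the drawing C1-H5 forms, and Cu5-H5 and Cu5-C1 break. The step is the shift of a hydride from copper to the end carbon of a bound alkene. Let us read the left side of the drawing together. At the start Cu5 bears a dimesityl imidazolylidene carbene. Cu5 also carries H5 and holds C1-C3 side-on. That pair of carbons is a vinyl group, with C1 at its end carrying only hydrogens and C3 attached to a six-membered ring. The ring contains two bonded nitrogens and carries a butyl group, a fluorophenyl group, an amino group and a ring carbonyl. Now the right side of the drawing. Cu5 is bonded to C3 and to C4, C1 has become a methyl group, and C3 has a defined configuration. The carbene stays on the metal from start to end.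

Behind energies and structures stands OrbMol v2, which is a neural network potential; OrbMol v2 approximates ωB97M-V/def2-TZVPD, and a small network trained at that level on like steps corrected both geometries and energies. Before we trust the picture, we ask what the drawing leaves open. Which carbon of the alkene takes H5, and did the calculation choose it? The drawing set the direction of addition, the calculation did not find it, and the direction with Cu5 on C1 is not told here. Does any other group of this molecule enter the contest? No other reactive group of the molecule was tested. Which spin state do we carry along? The complex was taken as a singlet at all three points.

Now we follow the atoms. Does copper let go of H5 before C1 takes it, and does C1 stay on the metal on the way up? Cu5-H5 runs from 1.57 Å before the step to 1.59 Å at the transition state, and Cu5-C1 goes from 2.05 Å before the step to 2.02 Å in the transition structure. What happens to the alkene bond while the hydride travels? C3-C1 runs from 1.38 Å before the step to 1.45 Å at the saddle. How far has H5 gone at the top, and where is the carbene then? C1-H5 is 1.56 Å at the transition state, and at the saddle point Cu5-C4 comes to 1.91 Å. Bond lengths at the end are left out, as too few were checked.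

That leaves the energies, and we write them beside the three points. Values are gas-phase electronic energy, measured from the starting minimum. We find a saddle point 12.1 kcal/mol above the start. The barrier comes from a single starting conformer. The second minimum sits 18.0 kcal/mol below the first, and we read off a barrier of 30.1 kcal/mol for the way back. Electronic energies include no zero-point energy, while a hydrogen moves in this step.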